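`N#C[C:2]1=[C:3](Br)[C@H:4]2O[C@@H:9]1[CH:8]=[CH:6]2`

Two bonds have to be broken, C4-C3 and C9-C2, and none has to be made between atoms that start apart. The reaction as drawn runs `N#C[C:2]1=[C:3](Br)[C@H:4]2O[C@@H:9]1[CH:8]=[CH:6]2>>N#C[C:2]#[C:3]Br.o1[cH:4][cH:6][cH:8][cH:9]1`. As drawn, from left to right, this step is a retro-Diels-Alder loss of an alkyne from a 7-oxanorbornadiene to a furan.

In the reactant, C2 bears the cyano group and C3 the bromine atom, and these two carbons are joined by a double bond. C4 and C9 each carry a hydrogen atom, and the oxygen atom is bonded to both of them. C6 and C8 are joined by a further double bond. The all-carbon ring runs from C2 through C3, C4, C6, C8 and C9 and back to C2. Cutting C4-C3 and C9-C2 divides this ring into two fragments. The fragment with C2 and C3 leaves with its cyano group and its bromine atom, and in `N#CC#CBr` these two carbons are joined by a triple bond. The fragment with C4, C6, C8 and C9 stays joined through the oxygen atom and becomes the furan `[cH:8]1[cH:6][cH:4]o[cH:9]1`: C4-C6 rises to a double bond, C8-C9 rises to a double bond, and C6-C8 drops to a single bond. What the drawing leaves open lies on the path between these structures.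

On the path that follows, energies are given in electronic energy at B3LYP-D3(BJ)/def2-SVP in the gas phase, unless something else is named, and a barrier is counted from the minimum at the reactant end of the path. The bond orders are of Wiberg's kind, in the IAO basis and the charges are IAO charges. The distances to look at are those of C4-C3 and C9-C2: at 24% of the stretch of the path in which the bonds change the electronic energy at B3LYP-D3(BJ)/def2-SVP in the gas phase is 23.2 kcal/mol above the minimum at the reactant end of the path, with C4-C3 at 1.61 Å (bond order 0.87), C9-C2 at 2.09 Å (0.57).

Do C4-C3 and C9-C2 break together, or one after the other? Along the path C4-C3 lags behind C9-C2. Bond by bond, C9-C2 reaches half of its change at 32% of the stretch of the path in which the bonds change, and C4-C3 reaches half of its change at 58% of that stretch.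

Where does the transition state lie? The transition state is reached at 57% of that stretch. How high does the path stand at that point? The calculation gives a 32.9 kcal/mol barrier in electronic energy above the minimum at the reactant end of the path at B3LYP-D3(BJ)/def2-SVP in the gas phase. Beside it stands a 42.5 kcal/mol barrier in electronic energy above the minimum at the reactant end of the path at ωB97M-V/def2-TZVP//B3LYP-D3(BJ)/def2-SVP in the gas phase. How far have the two breaking bonds gone there? At the transition state the two breaking bonds stand, on average, at 63% of their change in bond order; under 40% counts as early and over 60% as late, so it is late; the per cent of the stretch measures something else, the place on the way. And which of the two stands further on at that point? At the transition state, C4-C3 is less advanced than C9-C2. The path has a single stage.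

The bonds to look at then are again C4-C3 and C9-C2: at 99% of the stretch of the path in which the bonds change the electronic energy at B3LYP-D3(BJ)/def2-SVP in the gas phase is 21.7 kcal/mol above the minimum at the reactant end of the path, with C4-C3 at 2.59 Å (bond order 0.07), C9-C2 at 2.84 Å (0.04). The point at 99% of that stretch is not the path's end: its energy stands 8.7 kcal/mol above the minimum at the product end of the path. The step as a whole carries a reaction energy of 13.0 kcal/mol in electronic energy between the minima at the two ends of the path at B3LYP-D3(BJ)/def2-SVP in the gas phase.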